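The path opens at its reactant end, where no bond has started to change and the substrate is one molecule, `FC(F)(F)[c:4]1[n:8][n:7][n:5](Cc2ccccc2)[n:2]1`. It is a five-membered ring of one carbon and four nitrogen atoms, and the ring runs C4, N8, N7, N5, N2 and back to C4. Two of the ring atoms carry substituents. C4 bears a trifluoromethyl group. N5 bears a benzyl group, a methylene carbon with a phenyl ring on it. N2, N7 and N8 bear no group, and each is bonded only to its two neighbours in the ring. N2 stands between the two substituted atoms, joined to C4 on one side and to N5 on the other. N7 and N8 are the adjacent pair, with N8 next to C4 and N7 next to N5. The reaction as drawn is `FC(F)(F)[c:4]1[n:8][n:7][n:5](Cc2ccccc2)[n:2]1>>FC(F)(F)[C:4]#[N+:2][N-:5]Cc1ccccc1.[N:8]#[N:7]`. The step drawn here, read from left to right, is a loss of dinitrogen from a 2,5-disubstituted tetrazole to a nitrile imine.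

Two bonds break, C4-N8 and N5-N7, and both belong to the ring. These two cuts open the ring and release the pair N7 and N8 as a molecule of its own, `[N:8]#[N:7]`. N7-N8 becomes the triple bond of dinitrogen, and each of these two nitrogen atoms ends bonded to the other alone. What stays behind is the open chain `FC(F)(F)[C:4]#[N+:2][N-:5]Cc1ccccc1`, in which C4, N2 and N5 lie in a row. C4-N2 becomes the carbon-nitrogen triple bond of that chain. N2-N5 remains as the link to the nitrogen that holds the benzyl group. The drawn formal charges sit on these atoms: N2 carries a positive charge, N5 a negative one, and the molecule as a whole is neutral. The three ring bonds that survive all join atoms that were neighbours in the tetrazole, and no new link appears between atoms that were apart. The trifluoromethyl group stays on C4 and the benzyl group stays on N5 from one end of the step to the other. C4 thus ends with two neighbours, the carbon of the trifluoromethyl group and N2, and N5 ends with two, N2 and the methylene carbon.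

Energies are electronic, at B3LYP-D3(BJ)/def2-SVP in the gas phase, counted from the minimum at the reactant end of the path; how far a bond has come means the share made of its change in Wiberg bond order between the path's two ends. 44.8 kcal/mol up to the saddle point, +22.1 kcal/mol from end to end of the path. At the saddle point C4-N8 measures 1.80 Å (bond order 0.52) and N5-N7 measures 2.24 Å (bond order 0.28). There the two breaking bonds have come 71% of their way on the mean; in its class, 74 steps computed alike, the median is 68% and eight of ten lie between 67% and 71%: this step lies at the upper edge of that span. Cut in two at their median reaction energy, +20.4 kcal/mol, these steps part so: the less uphill half has its saddle points at a median of 68%, the other half at 69%: in this class the two halves do not part clearly; this step is of the more uphill half. Beside two other classes computed alike, from the most downhill on, each with its median reaction energy and the median of how far the bonds have come at its saddle points: 410 steps of the kind a 1,3-dipolar cycloaddition of a nitrile sulfide to an alkene: -33.6 kcal/mol, 27%; 120 steps of the kind a propargyl Claisen-type [3,3]-sigmatropic rearrangement to an allene: -24.9 kcal/mol, 38%; this step's own class, 74 steps: +20.4 kcal/mol, 68%. At the more reliable ωB97M-V/def2-TZVP the median reaction energy for the 1,3-dipolar cycloaddition of a nitrile sulfide to an alkene would be about -44 kcal/mol in place of -33.6 kcal/mol.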